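Student: How near can somebody come to the barrier and the transition-state geometry of this cycloaddition from the drawings alone?

Let us take one case and walk through it. Start with what the forecaster could see, and what not. It had the drawn structures of both molecules and of the product, the list of bonds that change, and the method that would be applied. It had no energy, no length and no bond order from the calculation. The whole reaction as drawn is `Cl[C:1]#[N+:4][O-:9].O=C1CCC[C:7](Cl)=[CH:8]1>>O=C1CCC[C@:7]2(Cl)[O:9][N:4]=[C:1](Cl)[C@H:8]12`. To give the two molecules their names, partner A is `[O-:9][N+:4]#[C:1]Cl`, which bears C1, N4 and O9, and partner B is `O=C1[CH:8]=[C:7](Cl)CCC1`, which bears C7 and C8. In partner A the three labelled atoms lie in a row, with a chlorine on C1, a formal positive charge on N4 and a formal negative charge on O9. In partner B the double bond C8-C7 sits in a six-membered ring next to a carbonyl group, and C7 carries a chlorine. In the product, C1-C8 is a new bond, and O9-C7 is a new bond as well, so a five-membered ring closes and shares the edge between C7 and C8 with the six-membered ring.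

Now the reasoning. The forecaster reasoned that the carbonyl group would make C7 the electrophilic end of the double bond and that C8 would carry the greater weight in the filled orbital. It mistook the carbon end of partner A for the more nucleophilic one, which in a nitrile oxide is the oxygen, and on that premise the forecaster expected the carbon-carbon contact to be the shorter of the two at the saddle point. It also argued that the gap between the two lengths should stay limited, since partner A was thought to be a compact and reactive molecule that its chlorine would temper only mildly. For the height of the barrier, the forecaster argued that a ring-bound alkene whose C7 would end up with four substituents should react less readily than a simple terminal alkene. It expected the orbital match with the carbonyl-bearing alkene to help in the other direction. It further assumed that counting from a complex of the two molecules would add something to the climb. As to the look of the transition state, the forecaster pictured a central one, with the new bonds expected to stand about midway.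

Then comes the calculation, one item after the other. The geometry is the natural starting point. The reacting atoms form a ring of five atoms at the saddle point, and the optimised structure has C1-C8 measuring 2.23 Å at the transition state. On that carbon-carbon distance, the forecast of 2.15 Å for C1-C8 came out 0.08 Å too short, which counts as a hit. The other contact of the ring appears as O9-C7 measuring 2.38 Å. The forecast of 2.40 Å for O9-C7 came out 0.02 Å too long, which counts as a hit. For scale, the finished ring shows C1-C8 measuring 1.51 Å at the product end of the path and O9-C7 measuring 1.41 Å.

Next, the energy. A word on conventions is needed here: what follows is electronic energy at ωB97M-V/def2-TZVP on geometries from B3LYP-D3(BJ)/def2-SVP in the gas phase wherever nothing else is named, with each barrier counted from the complex of the two partners. The climb comes out as a barrier in electronic energy above the complex of the two partners at ωB97M-V/def2-TZVP//B3LYP-D3(BJ)/def2-SVP in the gas phase that comes to 14.4 kcal/mol. For this height, the blind forecast of 14.0 kcal/mol for the barrier in electronic energy above the complex of the two partners at ωB97M-V/def2-TZVP//B3LYP-D3(BJ)/def2-SVP in the gas phase came out 0.4 kcal/mol too low, which counts as a hit. Beyond the saddle point the path ends in the bicyclic product, with a reaction energy of -51.1 kcal/mol in electronic energy between the minima at the two ends of the path at ωB97M-V/def2-TZVP//B3LYP-D3(BJ)/def2-SVP in the gas phase.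

What remains is how far the bonds have come at the top of the climb. For the terms used, charges are IAO charges and bond orders are Wiberg bond orders in the IAO basis, at B3LYP-D3(BJ)/def2-SVP. The two contacts appear as C1-C8 with a bond order of 0.26 at the transition state and O9-C7 with a bond order of 0.19. Within partner B the calculation finds C8-C7 with a bond order of 1.53, and within partner A there are C1-N4 with a bond order of 2.05 and O9-N4 with a bond order of 1.39. Expressed as progress, on average the two forming bonds stand at 23% of their change in bond order. Concerning the place of the saddle point along the path, the blind forecast that the transition state would be central does not hold: this is an early transition state.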